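Notes for later, on one silyl group and where it ends up. Start at the reactant end of the path, with every bond still as drawn on the left of this reaction: `C[N:4]([C:1](c1cccnc1)=[O:6])[Si:7](C)(C)C>>C/[N:4]=[C:1](\c1cccnc1)[O:6][Si:7](C)(C)C`.

As drawn, from left to right, this step is a 1,3-shift of a silyl group from nitrogen to oxygen.

Left side, atom by atom. Si7 is the silicon of a trimethylsilyl group: three methyl groups, plus its bond to N4. N4 is the amide nitrogen, and it carries three groups: that silyl group, one methyl group of its own and the carbonyl carbon C1. C1 has a double bond to O6, and its third bond goes to a pyridine ring. O6 is bonded to C1 alone at this end, and Si7 has no bond to it.

The ring needs a closer look, since it is the one ring in either structure. It has five carbons and one nitrogen, and the carbon joined to the carbonyl group is separated from the ring nitrogen by one further ring carbon. Neither structure has a formal charge.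

Right side. Si7 now sits on O6 and keeps its three methyl groups. O6 bridges C1 and Si7. N4 has lost the silyl group and keeps its methyl group. C1 keeps the pyridine ring. As drawn, the methyl group on N4 and the pyridine ring stand on the same side of the new double bond, with the silyloxy group on the opposite side. The atoms on the two sides are the same; only the connections differ.

Now the bond changes, one at a time. Si7-O6 forms. Si7-N4 breaks. N4-C1 rises to a double bond. C1-O6 drops to a single bond. That makes one bond formed, one broken and two changing order. N4 and O6 are both bonded to C1, so Si7 moves between two neighbours of the same carbon. The methyl groups on Si7, the methyl group on N4 and the pyridine ring ride along on their atoms, and the ring nitrogen stays a spectator. Next question: how far along the path does the saddle point of this shift lie?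

Energies are electronic, at B3LYP-D3(BJ)/def2-SVP in the gas phase, counted from the minimum at the reactant end of the path; how far a bond has come means the share made of its change in Wiberg bond order between the path's two ends. 16.8 kcal/mol is the barrier, +3.4 kcal/mol the reaction energy. The saddle point has Si7-O6 at 1.99 Å (bond order 0.41) and Si7-N4 at 2.05 Å (bond order 0.45). The 75 steps of its class, computed alike, have a median of 50% for how far the two forming and breaking bonds have come at the saddle point, and eight of ten lie between 47% and 55%; here it is 49% on the mean: this step lies inside that span. Halved at the median of their reaction energies, +4.7 kcal/mol, these steps show a median of 48% at the saddle points of the less uphill half and of 51% in the other half: in this class the bonds have come less far at the saddle points of the less uphill steps; this step is of the less uphill half. Its class beside two others computed alike, in the order of their median reaction energies; each gives that median and the median of how far the bonds have come at the saddle points: 78 steps of the kind a Diels-Alder reaction with an alkyne as the dienophile: -54.9 kcal/mol, 29%; 195 steps of the kind a rearrangement of an isocyanide to a nitrile: -19.3 kcal/mol, 61%; this step's own class, 75 steps: +4.7 kcal/mol, 50%. On a next step of this step's class allow for 5 points to either side of the class's median: eight of ten or more of its steps lie within that; less far the less uphill that next step is.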